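`CC/[CH:4]=[N+:7](/C)[CH2-:1].CO[C:6]#[CH:8]>>CC[C@@H:4]1[N:7](C)[CH2:1][C:6](OC)=[CH:8]1`

`CC/[CH:4]=[N+:7](/C)[CH2-:1].c1ccc([C:6]#[CH:8])nc1>>CC[C@@H:4]1[N:7](C)[CH2:1][C:6](c2ccccn2)=[CH:8]1`

The two reactions shown share their class: either one, taken from left to right as drawn, is a 1,3-dipolar cycloaddition of an azomethine ylide to an alkyne.

The single change between the two structures is the group on C6: the methoxy member carries a methoxy group there, bound through its oxygen, and the 2-pyridyl member a 2-pyridyl group, bound through the ring carbon next to the pyridine nitrogen. On the left-hand side of each reaction stand two separate molecules. One is the same in both members, the azomethine ylide, with N7 bearing a methyl group and a formal positive charge, C1 a methylene end with a formal negative charge, and C4 bearing an ethyl group and a double bond to N7. The other is a terminal alkyne, in which C6 and C8 are joined by a triple bond and C8 bears hydrogen. On the right-hand side stands one molecule, neutral at every atom, with a ring of five atoms: N7, C1, C6, C8 and C4. The new bonds in both reactions are C4-C8 and C1-C6, and no connection between labelled atoms is gone. C4-N7 drops to a single bond, and C8-C6 drops to a double bond. The changed group stands on C6 on both sides, directly on an atom whose bonds change: an alkyne carbon on the left, a ring carbon on the right.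

Both reaction energies are defined alike: the difference between the separate, relaxed molecules of the two sides, with the left-hand side subtracted; only the level changes; the reaction energies stay electronic and in the gas phase; structures are not part of the comparison: reactants and products are those optimised at B3LYP-D3(BJ)/def2-SVP for both levels; a difference of 1.0 kcal/mol or less is too close to call; above that, the lower reaction energy is the more negative or less positive one.

At M06-2X/def2-TZVP, -91.2 kcal/mol is computed as the reaction energy of the methoxy member, -84.6 kcal/mol as that of the 2-pyridyl member, so that the methoxy member lies 6.6 kcal/mol lower.

At ωB97M-V/def2-TZVP the methoxy member shows a reaction energy of -96.5 kcal/mol, the 2-pyridyl member one of -89.6 kcal/mol: a difference of 6.9 kcal/mol, and the methoxy member lies lower.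

The difference, the 2-pyridyl member's reaction energy less the methoxy member's, is itself a reaction energy: that of a formal exchange, the 2-pyridyl member's reaction run forwards and the methoxy member's run backwards.

The step from M06-2X/def2-TZVP to ωB97M-V/def2-TZVP changes the reaction energy of the methoxy member by -5.3 kcal/mol and that of the 2-pyridyl member by -5.0 kcal/mol; the difference reads +6.6 kcal/mol at M06-2X/def2-TZVP and +6.9 kcal/mol at ωB97M-V/def2-TZVP and so changes by 0.3 kcal/mol.

For this class the count runs over 876 pairs, which draw on 582 reactions: 0.4 kcal/mol is the median size of a difference's change, 5.6 kcal/mol that of a reaction energy's shift; in eight pairs out of ten the change is 0.9 kcal/mol or less; a lower member can be named at M06-2X/def2-TZVP in 762 pairs: at ωB97M-V/def2-TZVP the same member is lower in 750, the other in none, and the call is too close in 12; this pair is one of the pairs counted for the class.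

For one more pair from the class, no correction is applied: the difference at M06-2X/def2-TZVP is taken over at ωB97M-V/def2-TZVP, and eight times out of ten that misses by 0.9 kcal/mol or less; the ranking is kept in 750 of 762 ranked pairs; one reaction energy alone shifts by 5.6 kcal/mol in the median, at least double the 0.4 kcal/mol of a difference; the 0.9 kcal/mol reflects how the differences scatter, not how accurate either level is.

This pair's own difference changes by 0.3 kcal/mol between the two settings, within the rule's 0.9 kcal/mol; at M06-2X/def2-TZVP as at ωB97M-V/def2-TZVP, the lower reaction energy belongs to the methoxy member.

How often such an estimate holds was counted on some computed cases of the class; for further cases it may hold less often.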